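Trace the step `CCC[C@:6]1([Se@@:2](C)=[O:4])CCC[CH2:8]1>>CCC[C:6]1=[CH:8]CCC1.C[Se:2][OH:4]` along its path and state where its transition state lies, how high its barrier stands and how H8-C8 and H8-O4 change with respect to each other.

At the reactant end of the path the molecule is `CCC[C@:6]1([Se@@:2](C)=[O:4])CCC[CH2:8]1`. C6 is a carbon of a five-membered ring and carries a propyl chain and Se2, and Se2 carries a methyl group and O4. C6 bears no hydrogen. C8, the ring neighbour of C6, carries H8. H8 and O4 have no bond between them in this structure, and C8-C6 is a single bond.

On the other side of the reaction stand `CCC[C:6]1=[CH:8]CCC1` and `C[Se:2][OH:4]`. The first of these keeps the five-membered ring, with the propyl chain on C6. In the second, Se2 carries the methyl group and O4, and O4 carries the former H8. Comparing the two sides, H8-C8 breaks, C6-Se2 breaks and H8-O4 forms, so H8 passes from C8 to O4. C8-C6 rises to a double bond, and Se2-O4 drops to a single bond. As drawn, from left to right, this step is a selenoxide syn elimination.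

The path itself comes from the calculation, for which the level is B3LYP-D3(BJ)/def2-SVP in the gas phase, the energies are given in electronic energy and a barrier is counted from the minimum at the reactant end of the path, unless something else is named. In what comes next, charges are IAO charges and bond orders are Wiberg bond orders in the IAO basis. The bonds to watch are H8-O4, H8-C8 and C6-Se2. The point at 23% of the stretch of the path in which the bonds change has an electronic energy at B3LYP-D3(BJ)/def2-SVP in the gas phase of 7.7 kcal/mol above the minimum at the reactant end of the path, with 1.85 Å for H8-O4 (bond order 0.09), 1.12 Å for H8-C8 (0.85), 2.36 Å for C6-Se2 (0.65).

Where does the transition state lie? In the calculation, 58% of the stretch of the path in which the bonds change lies before the transition state. How far have the three bonds changed at that point? At the transition state the three forming and breaking bonds stand, on average, at 46% of their change in bond order; under 40% counts as early and over 60% as late, so it is central; the per cent of the stretch measures something else, the place on the way. How high does the transition state stand? The climb to it comes out as a barrier of 15.0 kcal/mol at B3LYP-D3(BJ)/def2-SVP in the gas phase, in electronic energy, above the minimum at the reactant end of the path. Beside it stands a barrier of 23.3 kcal/mol at ωB97M-V/def2-TZVP//B3LYP-D3(BJ)/def2-SVP in the gas phase, in electronic energy, above the minimum at the reactant end of the path.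

Do H8-C8 and H8-O4 change together or one after the other? Along the path H8-C8 and H8-O4 change together. Which of the two has come further at the transition state? At the transition state, H8-C8 and H8-O4 are about equally far along. Where on the stretch is each of the three bonds half changed? H8-O4 is half changed at 60% of the stretch of the path in which the bonds change, H8-C8 is half changed at 60% of that stretch, and C6-Se2 is half changed at 57% of that stretch.

For the closing look, read H8-O4, H8-C8 and C6-Se2 again. The point at 99% of the stretch of the path in which the bonds change has an electronic energy at B3LYP-D3(BJ)/def2-SVP in the gas phase of 0.9 kcal/mol below the minimum at the reactant end of the path, with 0.99 Å for H8-O4 (bond order 0.79), 1.89 Å for H8-C8 (0.08), 2.88 Å for C6-Se2 (0.07). The point at 99% of that stretch is not the path's end: its energy stands 7.6 kcal/mol above the minimum at the product end of the path. The calculation gives a reaction energy of -8.5 kcal/mol at B3LYP-D3(BJ)/def2-SVP in the gas phase, in electronic energy, between the minima at the two ends of the path.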